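The reactant `C[C:1](C)=[CH:6][CH2:3][CH:4]=O` has two methyl groups on C1, which is drawn with a double bond to C6. C6 carries one hydrogen and is joined to the methylene carbon C3, and C3 holds the formyl carbon C4. In the product `[CH2:3]=[CH:6][C:1](C)(C)[CH:4]=O` the formyl group stands on C1, which now bears four carbon substituents: the two methyl groups, C4 and C6. Written with its atom labels, the change is `C[C:1](C)=[CH:6][CH2:3][CH:4]=O>>C[C:1](C)([CH:4]=O)[CH:6]=[CH2:3]`. The new bond is C1-C4. The bond C3-C4 breaks. Within the three-carbon chain, C1-C6 drops to a single bond and C3-C6 rises to a double bond. The reacting atoms C1, C6, C3 and C4 form a ring of four atoms at the transition state.

From the structures one would expect a single passage over one transition state, with no intermediate. The forecaster reasoned that only one bond is made and one is given up, so that one stage should be enough. The forecaster argued that the migrating carbon would have to reach across the whole three-carbon chain, and it expected a large cost for that reach. The forecaster thought that the two methyl groups on C1 would make the new bond costly to build. It therefore expected the old bond to C3 to change before the new bond to C1. The forecaster judged that the product should lie above the reactant, since a trisubstituted alkene would be traded for a monosubstituted one. It concluded that the transition state would be late.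

Two conventions come before the numbers. For the energies, unless something else is named, an energy here is an electronic energy at B3LYP-D3(BJ)/def2-SVP in the gas phase, and a barrier is counted from the minimum at the reactant end of the path. For the bonds, bond orders are Wiberg bond orders in the IAO basis and charges are IAO charges.

The path is followed from the reactant end, with the eye on the two bonds that C4 holds to the chain. At a point on the climb, 24% into the stretch of the path in which the bonds change, the electronic energy at B3LYP-D3(BJ)/def2-SVP in the gas phase stands at 42.5 kcal/mol above the minimum at the reactant end of the path; C1-C4 is 2.31 Å long (bond order 0.16), C3-C4 is 1.83 Å long (0.76). The next thing to look at is the top of the path. There the calculation finds a 61.6 kcal/mol barrier in electronic energy above the minimum at the reactant end of the path at B3LYP-D3(BJ)/def2-SVP in the gas phase. A single-point energy on the same geometry yields a 64.5 kcal/mol barrier in electronic energy above the minimum at the reactant end of the path at ωB97M-V/def2-TZVP//B3LYP-D3(BJ)/def2-SVP in the gas phase. As to the height, the blind forecast of 42.0 kcal/mol for the barrier in electronic energy above the minimum at the reactant end of the path at B3LYP-D3(BJ)/def2-SVP in the gas phase was 19.6 kcal/mol too low.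

Where on the path does this summit stand? In terms of the bond changes, the transition state lies at 48% of the stretch of the path in which the bonds change. The blind forecast that the transition state would be late does not hold: judged by how far the bond changes have come, the transition state is central.

Do the two bonds of C4 change one after the other? For the departing bond, C3-C4 is half changed at 43% of the stretch of the path in which the bonds change, and for the arriving bond, C1-C4 is half changed at 54% of that stretch. On the sequence of the two: the blind forecast that C3-C4 would change before C1-C4 along the path has the numbers leaning in its favour: they put C3-C4 ahead, though not by enough on every measure for a firm call.

What remains is the product end, where C4 is to be looked for on C1 and away from C3. Close to the end of the stretch, 98% into the stretch of the path in which the bonds change, the electronic energy at B3LYP-D3(BJ)/def2-SVP in the gas phase stands at 19.6 kcal/mol above the minimum at the reactant end of the path; C1-C4 is 1.60 Å long (bond order 0.90), C3-C4 is 2.54 Å long (0.07). Concerning the number of stages, the blind forecast that the path would run in one stage holds: the path runs in one stage.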